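`C[N+:6](=[CH2:9])[CH2-:5].COC[CH:2]=[CH2:1]`

The ring in which the bonds change has five atoms, C5, N6 and C9 from one partner and C1 and C2 from the other, and the methoxymethyl member shows it as drawn: `C[N+:6](=[CH2:9])[CH2-:5].COC[CH:2]=[CH2:1]>>COC[C@H:2]1[CH2:5][N:6](C)[CH2:9][CH2:1]1`. Two new bonds form, C9-C1 and C5-C2, and they close a saturated ring of five atoms that holds N6. C1-C2 drops to a single bond, and C9-N6 drops to a single bond too.

Every member of this series starts from the same partner, `[CH2:9]=[N+:6]([CH2-:5])C`, with N6 positive and C5 negative as drawn. The members differ only in the other partner, an alkene with a bare methylene end at C1 and one group on C2. The alkene is `[CH2:1]=[CH:2]COC` in the methoxymethyl member, `[CH2:1]=[CH:2]NC(C)=O` in the acetamido member, `[CH2:1]=[CH:2]CCC` in the propyl member, `[CH2:1]=[CH:2]C` in the methyl member and `[CH2:1]=[CH:2]OC(=O)OC` in the methoxycarbonyloxy member. So the change sits directly on a ring atom, C2, the atom that takes the new bond to C5.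

Sorted by the atom bonded to C2, the five fall into three groups. The methoxymethyl, propyl and methyl members have carbon there, and in the methoxymethyl member an oxygen stands one carbon out from C2. The acetamido member has nitrogen there, and that nitrogen also carries a carbonyl. The methoxycarbonyloxy member has oxygen there, and that oxygen also carries a carbonyl.

What does a change on C2 do to the height of the barrier? Do the three members with carbon on C2 stay close to one another? And which other quantity changes from member to member along with the barrier?

Start with the barriers. Energies are given in electronic energy at ωB97M-V/def2-TZVP//B3LYP-D3(BJ)/def2-SVP in the gas phase and a barrier is counted from the separated molecules, unless something else is named. In the calculation, the lowest barriers in electronic energy above the separated molecules at ωB97M-V/def2-TZVP//B3LYP-D3(BJ)/def2-SVP in the gas phase in the series are about the same: -2.3 kcal/mol for the methoxycarbonyloxy member and -1.5 kcal/mol for the methoxymethyl member. For the two members with a plain carbon chain on C2, the barrier in electronic energy above the separated molecules at ωB97M-V/def2-TZVP//B3LYP-D3(BJ)/def2-SVP in the gas phase for the propyl member, 0.4 kcal/mol, and that for the methyl member, 1.0 kcal/mol, are about the same. The group with nitrogen on C2 has a 1.9 kcal/mol barrier in electronic energy above the separated molecules at ωB97M-V/def2-TZVP//B3LYP-D3(BJ)/def2-SVP in the gas phase for the acetamido member. Over all five members there is a range of 4.2 kcal/mol between the lowest and the highest value of the barrier in electronic energy above the separated molecules at ωB97M-V/def2-TZVP//B3LYP-D3(BJ)/def2-SVP in the gas phase in the series.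

Next comes the transition state itself. Bond orders are Wiberg bond orders in the IAO basis and charges are IAO charges, at B3LYP-D3(BJ)/def2-SVP. How far have the new bonds come there? The transition state is early in all five members. Taking the group from the opening drawing, on average the two forming bonds stand at 21% of their change in bond order at the transition state of the methoxymethyl member, and for the group with nitrogen on C2, on average the two forming bonds stand at 28% of their change in bond order at the transition state of the acetamido member. Does either new bond come in sooner in the two members with nitrogen or oxygen on C2? At the transition state of the acetamido member, C9-C1 and C5-C2 are about equally far along, and at the transition state of the methoxycarbonyloxy member, C5-C2 and C9-C1 are about equally far along.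

The next quantity is the charge on C2, the atom that bears the group. Across the members, the calculation shows C2 with a charge of -0.17 e at the transition state of the methoxymethyl member, C2 with a charge of -0.07 e at the transition state of the acetamido member and C2 with a charge of -0.15 e at the transition state of the propyl member. Beside them stand C2 with a charge of -0.15 e at the transition state of the methyl member and C2 with a charge of 0.01 e at the transition state of the methoxycarbonyloxy member. Does the charge on C2 go along with the barrier here? Among the five members, in three of the five pairs that differ in both, the lower barrier in electronic energy above the separated molecules at ωB97M-V/def2-TZVP//B3LYP-D3(BJ)/def2-SVP in the gas phase goes with the more positive charge on C2 at the transition state, in the other two with the more negative: the two do not go one way together; in two further pairs the barrier differs though that charge does not.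

Now the reaction energies. The calculation gives a reaction energy for the methoxymethyl member of -75.9 kcal/mol in electronic energy between the separate, relaxed molecules of the two sides at ωB97M-V/def2-TZVP//B3LYP-D3(BJ)/def2-SVP in the gas phase. Beside it stands a reaction energy for the acetamido member of -72.4 kcal/mol in electronic energy between the separate, relaxed molecules of the two sides at ωB97M-V/def2-TZVP//B3LYP-D3(BJ)/def2-SVP in the gas phase. Next comes a reaction energy for the propyl member of -73.8 kcal/mol in electronic energy between the separate, relaxed molecules of the two sides at ωB97M-V/def2-TZVP//B3LYP-D3(BJ)/def2-SVP in the gas phase. The methyl group brings a reaction energy for the methyl member of -73.4 kcal/mol in electronic energy between the separate, relaxed molecules of the two sides at ωB97M-V/def2-TZVP//B3LYP-D3(BJ)/def2-SVP in the gas phase. Then there is a reaction energy for the methoxycarbonyloxy member of -75.8 kcal/mol in electronic energy between the separate, relaxed molecules of the two sides at ωB97M-V/def2-TZVP//B3LYP-D3(BJ)/def2-SVP in the gas phase. Does the reaction energy go along with the barrier here? Among the five members, in every pair that differs in both, the lower barrier in electronic energy above the separated molecules at ωB97M-V/def2-TZVP//B3LYP-D3(BJ)/def2-SVP in the gas phase goes with the lower reaction energy between the separate, relaxed molecules of the two sides.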